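A: We begin at the reactant end of the path, with the step as drawn: `O=[CH:7][C:8](=[O:1])[NH:5][CH3:3]>>[CH4:3].O=[CH:7][N:5]=[C:8]=[O:1]`.

B: What is joined to what on the left of the arrow?

A: N5 carries H5 and the methyl carbon C3, and it is joined to C8. C8 has a double bond to O1 and a single bond to C7, the carbon of the aldehyde group.

B: And on the right?

A: Two molecules. C3 has taken up H5 and stands as `C`. The other molecule is `[O:1]=[C:8]=[N:5][CH:7]=O`, in which C7 is bonded to N5.

B: Count the bonds for me.

A: Two bonds form, C3-H5 and N5-C7. Three break: N5-H5, C8-C7 and C3-N5. N5-C8 rises to a double bond.

B: So N5 stands in three of those five bonds, and H5 and C7 each change partner.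

A: Then we trace them along the path. What follows is electronic energy at B3LYP-D3(BJ)/def2-SVP in the gas phase wherever nothing else is named, with each barrier counted from the minimum at the reactant end of the path. The bond orders are of Wiberg's kind, in the IAO basis.

B: How long are C3-N5 and N5-H5 near the start of the stretch?

A: 1% into the stretch of the path in which the bonds change, the electronic energy at B3LYP-D3(BJ)/def2-SVP in the gas phase stands at 72.2 kcal/mol above the minimum at the reactant end of the path; C3-H5 is 1.91 Å long (bond order 0.03), N5-C7 is 2.45 Å long (0.02), N5-H5 is 1.03 Å long (0.86), C8-C7 is 1.55 Å long (0.88), C3-N5 is 2.02 Å long (0.83).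

B: Keep C3-H5 and N5-C7 in view. Where does the transition state lie?

A: The transition state comes at 20% of the stretch of the path in which the bonds change.

B: How high is it?

A: The calculation gives a barrier of 94.0 kcal/mol in electronic energy above the minimum at the reactant end of the path at B3LYP-D3(BJ)/def2-SVP in the gas phase. Beside it stands a barrier of 97.0 kcal/mol in electronic energy above the minimum at the reactant end of the path at ωB97M-V/def2-TZVP//B3LYP-D3(BJ)/def2-SVP in the gas phase.

B: How far have the bond changes come at that point?

A: Judged by how far the bond changes have come at the transition state, 35% on average (under 40% early, over 60% late), the transition state is early; the per cent of the stretch says where it lies on the way, which is another measure.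

B: Which has come further there, C3-N5 or N5-H5?

A: C3-N5 is further along than N5-H5 at the transition state.

B: Do the bonds change together or one after the other?

A: Along the path C3-N5 changes before C8-C7, and along the path N5-C7 lags behind C8-C7. Along the path the bonds change in one stage.

B: At what per cent of the stretch is each of C3-N5, C8-C7 and N5-C7 midway?

A: C3-N5 reaches half of its change at 16% of the stretch of the path in which the bonds change; C8-C7 reaches half of its change at 42% of that stretch; N5-C7 reaches half of its change at 68% of that stretch.

B: Where do C8-C7 and N5-C7 stand at the close of the stretch?

A: 99% into the stretch of the path in which the bonds change, the electronic energy at B3LYP-D3(BJ)/def2-SVP in the gas phase stands at 28.2 kcal/mol above the minimum at the reactant end of the path; C3-H5 is 1.10 Å long (bond order 0.97), N5-C7 is 1.49 Å long (0.88), N5-H5 is 2.49 Å long (0.00), C8-C7 is 2.02 Å long (0.08), C3-N5 is 3.19 Å long (0.01). At 99% of that stretch the path is not yet at its end: the energy there lies 25.5 kcal/mol above the minimum at the product end of the path. For the whole step the path has a reaction energy in electronic energy between the minima at the two ends of the path at B3LYP-D3(BJ)/def2-SVP in the gas phase that comes to 2.7 kcal/mol.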